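Which bonds are new and which are gone in the step `[N-:4]=[N+:2]=[O:3].C/[CH:6]=[CH:1]\[N+](=O)[O-]>>C[C@@H:6]1[N:4]=[N:2][O:3][C@@H:1]1[N+](=O)[O-]`? In the alkene `C/[CH:6]=[CH:1]\[N+](=O)[O-]`, C1 carries the nitro group and C6 the methyl group, and each of these two carbons carries one hydrogen. Nitrous oxide, `[N-:4]=[N+:2]=[O:3]`, is a chain of three atoms, N4, N2 and O3, with a formal negative charge on N4 and a formal positive charge on N2. The step drawn here, read from left to right, is a 1,3-dipolar cycloaddition of nitrous oxide to an alkene. Two bonds are new on the product side: O3-C1 forms, joining the oxygen end of the chain to the carbon with the nitro group, and N4-C6 forms, joining the nitrogen end to the carbon with the methyl group. C1-C6 drops to a single bond, and O3-N2 drops to a single bond. No bond is gone outright. The product `C[C@@H:6]1[N:4]=[N:2][O:3][C@@H:1]1[N+](=O)[O-]` is one molecule, a ring of five atoms, O3, C1, C6, N4 and N2, with a double bond between the two nitrogens and a formal charge on neither of them. C1 and C6 are stereocentres as drawn. By reaction energy is meant the difference between the separate, relaxed molecules of the two sides; one set of geometries, optimised at B3LYP-D3(BJ)/def2-SVP, serves both levels; all energies are electronic energies in the gas phase. At B3LYP/def2-SVP this step's reaction energy is -3.3 kcal/mol; at B3LYP-D3(BJ)/def2-SVP it is -7.9 kcal/mol, a shift of -4.6 kcal/mol. In this class, with 284 steps counted, the shift has its median at -5.0 kcal/mol; -6.1 kcal/mol to -4.0 kcal/mol holds eight of ten; this step, one of those counted, lies inside that span. For a further step in this class, take 5.0 kcal/mol off its reaction energy at B3LYP/def2-SVP to estimate the one at B3LYP-D3(BJ)/def2-SVP; 1.1 kcal/mol is the margin, as far as that span reaches from the median; that margin is on the change of level alone. This step by the rule: -3.3 kcal/mol less 5.0 kcal/mol comes to -8.3 kcal/mol; at B3LYP-D3(BJ)/def2-SVP the calculation gives -7.9 kcal/mol; the two values lie 0.4 kcal/mol apart, inside the margin; if the 5.0 kcal/mol is left out, the gap comes to 4.6 kcal/mol.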